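`C[C:7](C)=[S+:2][O-:1].O=C/[CH:6]=[CH:5]/c1ccco1>>C[C:7]1(C)[S:2][O:1][C@@H:6](C=O)[C@@H:5]1c1ccco1`

`C[C:7](C)=[S+:2][O-:1].O=C/[CH:6]=[CH:5]/C(F)(F)F>>C[C:7]1(C)[S:2][O:1][C@H:6](C=O)[C@H:5]1C(F)(F)F`

One class holds both reactions shown: taken from left to right as drawn, either one is a 1,3-dipolar cycloaddition of a sulfine (a thiocarbonyl oxide) to an alkene.

In both reactions the left-hand side holds the same sulfine, in which C7 carries two methyl groups and is doubly bonded to S2, with a formal positive charge on S2 and a formal negative charge on its neighbour O1. Beside the sulfine stands an alkene with the double bond C5-C6, and C6 carries a formyl group. The right-hand side of each reaction is a single molecule built on a five-membered ring that runs through C7, S2, O1, C6 and C5 and closes back on C7. Two bonds form: C7-C5 and O1-C6 are new. Two double bonds as drawn are gone: C7-S2 drops to a single bond, and C5-C6 drops to a single bond. The formal charges on S2 and O1 are gone as well. The one group that is changed stands on C5: the 2-furyl member has a 2-furyl group there, the trifluoromethyl member a trifluoromethyl group. On the left-hand side C5 is an atom of the alkene double bond; on the right-hand side it is a ring carbon bonded to C7 and C6. On each side the changed group sits directly on an atom whose bonds change.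

Right-hand side less left-hand side, taken between the separate, relaxed molecules of the two sides: that is either member's reaction energy; reaction energies are ranked with their signs, the more negative being the lower, and not ranked at 1.0 kcal/mol or less apart; neither the kind of energy nor the level changes: each number is an electronic reaction energy at B3LYP-D3(BJ)/def2-SVP; reactants and products keep their gas-phase structures, and the solvent model is applied to these in a single-point calculation. In the gas phase the 2-furyl member shows a reaction energy of -27.1 kcal/mol, the trifluoromethyl member one of -38.7 kcal/mol; the two differ by 11.6 kcal/mol, with the trifluoromethyl member the lower. Taken in a conductor-like polarizable continuum model of toluene, the reaction energy is -24.5 kcal/mol in the 2-furyl member's case and -35.9 kcal/mol in the trifluoromethyl member's; the two differ by 11.4 kcal/mol, with the trifluoromethyl member the lower. Run the trifluoromethyl member's reaction forwards and the 2-furyl member's backwards, on paper: the energy of that exchange is the trifluoromethyl member's reaction energy less the 2-furyl member's. The shifts from the gas phase to the conductor-like model of toluene are +2.6 kcal/mol (the 2-furyl member) and +2.8 kcal/mol (the trifluoromethyl member); the difference reads -11.6 kcal/mol in the gas phase and -11.4 kcal/mol in the conductor-like model of toluene and so changes by 0.2 kcal/mol. For 480 pairs from 376 reactions of the class, this change of medium shifts a reaction energy by 1.8 kcal/mol and the difference within a pair by 0.3 kcal/mol, median sizes; in eight pairs out of ten the difference changes by at most 0.5 kcal/mol; for the 374 pairs that can be ranked in the gas phase, the ranking in the conductor-like model of toluene is the same in 364, reversed in none and too close to call in 10; this pair is part of that count. On a further pair from this class, no correction is applied: the difference in the gas phase is taken over in the conductor-like model of toluene, and eight times out of ten that misses by 0.5 kcal/mol or less; the lower member stays the lower in 364 of 374 pairs that can be ranked; for a single reaction energy the median shift is 1.8 kcal/mol, two times the difference's 0.3 kcal/mol or more; whether the continuum model is right in itself, these counts do not say. In this pair the difference changes by 0.2 kcal/mol, within the rule's 0.5 kcal/mol; in the gas phase as in the conductor-like model of toluene, the lower reaction energy belongs to the trifluoromethyl member.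

How often such an estimate holds was counted on some computed cases of the class; for further cases it may hold less often.

The def2-SVP basis is too small for the bonds of oxidised sulfur. The gas-phase reaction energies are better taken from ωB97M-V/def2-TZVP, which on the same geometries gives -23.7 kcal/mol for the 2-furyl member and -31.4 kcal/mol for the trifluoromethyl member.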